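Groups at the reacting atoms, read off the drawing: `C1CO[B:4]([CH2:2][CH:9]=[CH2:5])O1.C1CC1[CH:8]=[O:3]>>C1CO[B:4]([O:3][C@@H:8](C2CC2)[CH2:5][CH:9]=[CH2:2])O1`. The step drawn here, read from left to right, is an allylboration of an aldehyde.

Boron B4 sits in a five-membered ring with two oxygens and two methylene carbons, and its remaining bond goes to C2. C2 is a methylene carbon joined to C9, which carries one hydrogen, and C9 is double-bonded to C5, a methylene end with nothing on it beyond hydrogen. That whole molecule is `C=CCB1OCCO1`. The other molecule, `[O:3]=[CH:8]C1CC1`, is an aldehyde: C8 carries one hydrogen, a double bond to O3 and a cyclopropyl group, a three-membered carbon ring attached directly to C8.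

Now the bonds. Two form: C5-C8 forms between the methylene end and the aldehyde carbon, and B4-O3 forms between boron and the aldehyde oxygen. One breaks: C2-B4 breaks. Three more change order as drawn: C9-C2 rises to a double bond, C5-C9 drops to a single bond, and O3-C8 drops to a single bond. Note for later: C2 held boron, but C5 takes the new carbon-carbon bond, so the allyl unit ends up attached through its other end. Going round B4, C2, C9, C5, C8 and O3 gives the reacting atoms: at the saddle point they form a ring of six atoms, a chair.

What is new in `[CH2:2]=[CH:9][CH2:5][C@@H:8]([O:3][B:4]1OCCO1)C1CC1`: C8 is a stereocentre bearing hydrogen, the cyclopropyl group, O3 and C5; B4 keeps its five-membered ring and bears O3 in place of carbon; the double bond now ends in the methylene C2.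

Gas phase, electronic energies, barriers from the complex of the two partners; the geometries come from B3LYP-D3(BJ)/def2-SVP. From the separated molecules this step's barrier at B3LYP-D3(BJ)/def2-SVP reads 0.8 kcal/mol; they first bind to a complex 9.4 kcal/mol below them, and from that complex the barriers here are counted. One caution: in a basis of this size each partner borrows the other's basis functions once the two are close, which lowers the complex and the transition state by a few kcal/mol against the separated molecules (basis-set superposition). This step's barrier is 10.2 kcal/mol at B3LYP-D3(BJ)/def2-SVP and 13.0 kcal/mol at B3LYP-D3(BJ)/def2-TZVP: it moves by +2.8 kcal/mol. The class's own record, 112 steps computed alike: a median move of +3.2 kcal/mol, eight of ten from +2.5 kcal/mol to +3.6 kcal/mol: this step lies inside that span. Add the class's median to a barrier at B3LYP-D3(BJ)/def2-SVP: in eight of ten or more of these steps the sum lay within 0.7 kcal/mol of the barrier at B3LYP-D3(BJ)/def2-TZVP; on a next step of the class allow for as much. For this step the sum is 13.4 kcal/mol and the barrier at B3LYP-D3(BJ)/def2-TZVP 13.0 kcal/mol: 0.4 kcal/mol apart, within the allowance; with nothing added the two barriers lie 2.8 kcal/mol apart; this step is one of the 112 steps counted.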